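Bonds to make and break in `C/[C:3](O)=[C:9](/[OH:5])[CH2:2]C>>[H]/[O+:5]=[C-:9]\[C:3](C)(O)[CH2:2]C`: C2-C3 forms, C2-C9 breaks. The steps classed with this one are steps that start from one molecule, taken from a public data set and computed anew; they share one pattern of bonds with it: a carbon-carbon bond forms, a carbon-carbon bond breaks, a carbon-oxygen single bond becomes a double bond and a carbon-carbon double bond becomes a single bond. Membership goes by the changing bonds and by which of them share an atom, not by what else the molecule bears; the largest member has 10 non-hydrogen atoms. The reactant is an open chain of five carbons with a double bond between C3 and C9 and a hydroxyl group on each of those two carbons. C3 also bears a methyl group. Keep this straight: the hydroxyl on C3 carries no label, and O5 is the oxygen on C9. C9 also bears the methylene carbon C2, which has a methyl group of its own. C2 and that methyl are an ethyl group, and the ethyl group is what changes carbons here, from C9 to its neighbour C3. C9-O5 rises to a double bond and C9-C3 drops to a single bond. At the saddle point three of the four labelled atoms form a ring, and the other lies outside it. In the product C3 carries four groups: methyl, hydroxyl, ethyl and C9. C9 has two neighbours, C3 and O5, with a formal negative charge on it, and O5 has a formal positive charge. Counted from the minimum at the reactant end of the path: electronic energies, gas phase, geometries from B3LYP-D3(BJ)/def2-SVP throughout. From M06-2X/def2-TZVP to ωB97M-V/def2-TZVP this step's barrier goes from 77.0 kcal/mol to 76.2 kcal/mol: by -0.8 kcal/mol. Among the 73 steps of its class computed alike the median move is -1.0 kcal/mol; between -1.7 kcal/mol and 0.0 kcal/mol lie eight of ten: this step lies inside that span. What carries over to a next step computed alike is the barrier at M06-2X/def2-TZVP plus the class's median, with an allowance of 1.0 kcal/mol, as an estimate of the barrier at ωB97M-V/def2-TZVP: the sum lay that near in eight of ten or more of the steps counted. If nothing is added, this step's barrier at M06-2X/def2-TZVP is 0.8 kcal/mol off the one at ωB97M-V/def2-TZVP; with the median added the sum reads 76.0 kcal/mol and misses by 0.2 kcal/mol: within the allowance. This step is itself among the 73 steps counted.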